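`COC(=O)[C:7](C#N)=[N+:2]=[N-:5].C1CC1[C:1]#[CH:4]`

Bonds to make: C7-C4 and N5-C1, in the reaction `COC(=O)[C:7](C#N)=[N+:2]=[N-:5].C1CC1[C:1]#[CH:4]>>COC(=O)[C@@:7]1(C#N)[N:2]=[N:5][C:1](C2CC2)=[CH:4]1`. No bond breaks outright here: C7-N2 drops to a single bond and C4-C1 drops to a double bond. N2-N5 is drawn as a double bond on both sides of the arrow.

Start with the left partner. The diazo carbon C7 carries the ester group and the cyano group and is doubly bonded to N2, which is doubly bonded to the terminal N5. As drawn, N2 has a formal plus charge and N5 a formal minus charge; the product drawing has neither. The other partner is a terminal alkyne: C1 carries the cyclopropyl ring, C4 carries the hydrogen, and the two are joined by a triple bond.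

Which end goes where? As drawn, C7 pairs with the hydrogen-bearing C4, and N5 pairs with C1, the carbon with the cyclopropyl ring. Both ends of the three-atom unit C7, N2, N5 therefore attach to the two alkyne carbons, and the ring C7, N2, N5, C1, C4 closes. Walking round the product ring: C7 is a saturated carbon with four different neighbours (ester group, cyano group, N2, C4), which makes it a stereocentre; N2 and N5 are joined by a double bond; N5 is singly bonded to C1; C1 is doubly bonded to C4; C4 is singly bonded to C7. The cyclopropyl ring keeps all three of its carbons, and the ester and cyano groups keep their bonds as drawn.

C7-C4 and N5-C1 form in the same step, and at the saddle point the reacting atoms form a ring of five atoms, with the ester carbonyl group s-trans to the C7-N2 bond.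

No structure was relaxed in a solvent: each number there rests on single points at the gas-phase geometries and is set against the gas phase; energies are electronic, at B3LYP-D3(BJ)/def2-SVP, the barrier counted from the complex of the two partners; 0.5 kcal/mol or less counts as about the same. In the calculation, this ring closure has a barrier of 23.6 kcal/mol in the gas phase. For acetonitrile, the conductor-like model raises the barrier by 1.7 kcal/mol; SMD raises it by 1.3 kcal/mol. C1 keeps the cyclopropyl ring in the product as drawn. For toluene, the conductor-like model raises the barrier by 0.9 kcal/mol; SMD raises it by 0.4 kcal/mol: the second counts as about the same as in the gas phase. C4 keeps its hydrogen in the product as drawn. Acetonitrile leaves the barrier 0.8 kcal/mol above where toluene leaves it, both in the conductor-like model. Charges are IAO charges. The labelled atoms are C7, N2 and N5 of the diazo unit and C1 and C4 of the alkyne; at them C7-C4 and N5-C1 form, C7-N2 drops to a single bond and C4-C1 drops to a double bond. At the transition state the labelled atoms bear 0.24 e less charge, signs aside, than at the reactant end of the path. Take 100 steps computed alike whose labelled atoms bear over 0.10 e less charge, signs aside, at the transition state: acetonitrile in the conductor-like model lowers the barrier in 31 of them, leaves it about the same in 36 and raises it in 33; this step is among the 33 with the higher barrier; in SMD acetonitrile raises this step's barrier.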